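Let us put the reaction on the board: `Clc1cc[n:5]cc1.N#C[CH2:8][Br:3]>>N#C[CH2:8][n+:5]1ccc(Cl)cc1.[Br-:3]`. The forecaster reasoned that two neutral molecules must here give a cation and an anion. As drawn, from left to right, this step is a Menshutkin-type alkylation of an azine or azole at nitrogen by an alkyl halide. Partner A is `Clc1cc[n:5]cc1`, which bears N5, and partner B is `N#C[CH2:8][Br:3]`, which bears Br3 and C8.

Let us read the drawing slowly. N5 is the ring nitrogen, and a chlorine stands on the ring carbon across from it. C8 is a methylene carbon that carries Br3 and the cyano group. On the right of the arrow, N5 bears C8 and a formal positive charge, and Br3 stands alone as an anion. So N5-C8 forms and C8-Br3 breaks.

Now we follow the forecaster, who had these structures and no numbers. The forecaster pictured N5 coming in along the line opposite the C8-Br3 bond. It reasoned that the three substituents on C8 would flatten toward a trigonal arrangement as that bond stretched. The forecaster argued that charge would be generated along the way and that the medium would stabilise the transition state strongly against the separated neutral molecules. It reasoned that this would keep the barrier in check.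

Then come the two groups, which the forecaster weighed against each other. The forecaster thought the cyano group on C8 should help by delocalizing the partial negative charge on that carbon. It thought the chlorine would pull density from N5 and make the nitrogen a somewhat weaker nucleophile, and that this would raise the barrier slightly. The forecaster judged bromide a good leaving group, so the breaking bond should be stretched without being fully broken. It expected N5-C8 to stay beyond its eventual single-bond length. The forecaster concluded that both partial bonds would be substantially formed and broken, and that the transition state would be central. It guessed a figure for the barrier and one for each of the two partial bonds.

Now we open the calculation, and we take the geometry to begin with. The breaking bond starts the path with C8-Br3 at 1.98 Å at the reactant end of the path and reaches C8-Br3 at 2.46 Å at the transition state. The forecast of 2.45 Å for C8-Br3 turned out 0.01 Å too short, which counts as a hit. The forming bond comes to N5-C8 at 1.48 Å at the product end of the path, and the optimised structure in between has N5-C8 at 2.13 Å at the transition state. The forecast of 2.15 Å for N5-C8 turned out 0.02 Å too long, which counts as a hit. Across the three reacting atoms the calculation has an angle N5-C8-Br3 of 172° at the transition state.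

How far has each bond come? Here bond orders are Wiberg bond orders in the IAO basis and charges are IAO charges, at B3LYP-D3(BJ)/ma-def2-SVP (with p functions on hydrogen). The computed structure carries an N5-C8 bond order of 0.34 at the transition state and a C8-Br3 bond order of 0.48. N5-C8 has made 35% of its change in bond order, and C8-Br3 has made 51% of its change in bond order. On average the two forming and breaking bonds stand at 43% of their change in bond order, with a synchronicity of 0.81 at the transition state. Along the path the bonds change in one stage. As for the look of this structure, the blind forecast that the transition state would be central holds: this is a central transition state.

Let us follow the electrons across the two partners. Partner A has given up 0.33 e of charge at the transition state, and partner B has taken up 0.33 e of charge at the transition state. The atom that leaves carries -0.05 e on Br3 at the reactant end of the path, and the calculation then puts -0.53 e on Br3 at the transition state.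

Now the energies, where energies are given in enthalpy at ωB97M-V/def2-TZVP//B3LYP-D3(BJ)/ma-def2-SVP (with p functions on hydrogen) in a conductor-like polarizable continuum model of acetonitrile and a barrier is counted from the separated molecules, unless something else is named; the geometries were optimised in that medium too. What does each partner pay to reach this geometry? The electronic distortion energy of partner A at B3LYP-D3(BJ)/ma-def2-SVP (with p functions on hydrogen) in a conductor-like polarizable continuum model of acetonitrile, 0.5 kcal/mol, is smaller than that of partner B, 23.5 kcal/mol. The 0.5 kcal/mol of electronic energy to distort partner A, the 23.5 kcal/mol of electronic energy to distort partner B and the electronic interaction energy of -13.3 kcal/mol between them add up to the barrier of 10.7 kcal/mol in electronic energy above the separated molecules at B3LYP-D3(BJ)/ma-def2-SVP (with p functions on hydrogen) in a conductor-like polarizable continuum model of acetonitrile.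

What part does the surrounding continuum play in that climb? Going from the gas phase to a conductor-like polarizable continuum model of acetonitrile at B3LYP-D3(BJ)/ma-def2-SVP (with p functions on hydrogen), both on the geometries optimised in a conductor-like polarizable continuum model of acetonitrile, in electronic energy, lowers the barrier, counted from the separated molecules, by 5.8 kcal/mol. Alongside that, going from the gas phase to a conductor-like polarizable continuum model of dichloromethane at B3LYP-D3(BJ)/ma-def2-SVP (with p functions on hydrogen), both on the geometries optimised in a conductor-like polarizable continuum model of acetonitrile, in electronic energy, lowers the barrier, counted from the separated molecules, by 5.1 kcal/mol. Likewise, going from the gas phase to a conductor-like polarizable continuum model of water at B3LYP-D3(BJ)/ma-def2-SVP (with p functions on hydrogen), both on the geometries optimised in a conductor-like polarizable continuum model of acetonitrile, in electronic energy, lowers the barrier, counted from the separated molecules, by 6.0 kcal/mol.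

Where does the step end up? On the far side of the arrow we write down a reaction energy that comes to -7.5 kcal/mol in enthalpy between the separate, relaxed molecules of the two sides at ωB97M-V/def2-TZVP//B3LYP-D3(BJ)/ma-def2-SVP (with p functions on hydrogen) in a conductor-like polarizable continuum model of acetonitrile.

That leaves the height of the pass itself, and we read it across the functionals on the board. With the saddle point and the minima on both sides kept as optimised at B3LYP-D3(BJ)/ma-def2-SVP (with p functions on hydrogen), the barrier in enthalpy above the separated molecules in a conductor-like polarizable continuum model of acetonitrile comes to 11.4 kcal/mol at B3LYP-D3(BJ)/ma-def2-SVP (with p functions on hydrogen), 12.4 kcal/mol at B3LYP-D3(BJ)/def2-TZVP, 15.3 kcal/mol at PBE0-D3(BJ)/def2-TZVP, 19.7 kcal/mol at ωB97X-D/def2-TZVP and 19.3 kcal/mol at ωB97M-V/def2-TZVP. The blind forecast of 17.5 kcal/mol for the barrier in enthalpy above the separated molecules at ωB97M-V/def2-TZVP//B3LYP-D3(BJ)/ma-def2-SVP (with p functions on hydrogen) in a conductor-like polarizable continuum model of acetonitrile turned out 1.8 kcal/mol too low, which counts as a hit.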